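`C[N+:3](=[CH2:6])[CH2-:1].Fc1ccccc1[C:5]#[CH:9]`

The bonds C6-C9 and C1-C5 have to be made in `C[N+:3](=[CH2:6])[CH2-:1].Fc1ccccc1[C:5]#[CH:9]>>C[N:3]1[CH2:6][CH:9]=[C:5](c2ccccc2F)[CH2:1]1`. As drawn, from left to right, this step is a 1,3-dipolar cycloaddition of an azomethine ylide to an alkyne.

Does any bond have to break? As drawn, none does. C6-N3 drops to a single bond, and C9-C5 goes from a triple bond to a double bond.

What is the molecule on the left with the charges? It is the ylide `[CH2:6]=[N+:3]([CH2-:1])C`, a chain of C6, N3 and C1. N3 bears a methyl group and the formal positive charge, and it is double-bonded to C6. C1 bears the formal negative charge. C6 and C1 are methylene ends, each with two hydrogens.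

What is its partner? It is `[CH:9]#[C:5]c1ccccc1F`, a terminal alkyne. C9 bears one hydrogen. C5 bears a benzene ring, with a fluorine on the ring carbon next to the one attached to C5.

What stands on the right of the arrow? It is one neutral molecule, `C[N:3]1[CH2:6][CH:9]=[C:5](c2ccccc2F)[CH2:1]1`, with a ring of five atoms: N3, C6, C9, C5 and C1. C6-C9 links a methylene end to the hydrogen-bearing alkyne carbon, and C1-C5 links the other methylene end to the carbon with the benzene ring. N3 and C1 carry no formal charge.

The energies are electronic, in the gas phase; each reaction energy is taken between the separate, relaxed molecules of the two sides; one set of geometries, optimised at B3LYP-D3(BJ)/def2-SVP, serves both levels.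

At M06-2X/def2-TZVP this step's reaction energy is -84.0 kcal/mol; at ωB97M-V/def2-TZVP it is -88.3 kcal/mol; that is a shift of -4.3 kcal/mol.

Among the 482 steps counted for this class, the same change of level shifts the reaction energy by -5.5 kcal/mol in the median, by -6.7 kcal/mol to -4.3 kcal/mol in eight of ten; this step, one of those counted, lies at the upper end of that span.

On a further step of the class, the reaction energy at ωB97M-V/def2-TZVP is estimated as the one at M06-2X/def2-TZVP less 5.5 kcal/mol; the margin is 1.2 kcal/mol (how far the span above reaches from its median); such a margin covers the move from one level to the other and says nothing of the error left at the second.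

Applied to this step, the rule turns -84.0 kcal/mol into -89.5 kcal/mol (less 5.5 kcal/mol); the calculation at ωB97M-V/def2-TZVP has -88.3 kcal/mol; the difference, 1.2 kcal/mol, is inside the margin.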